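`[CH:3]#[N+:9][CH2-:8].N#CC[CH:7]=[CH2:5]>>N#CC[C@@H:7]1[CH2:8][N:9]=[CH:3][CH2:5]1`

`[CH:3]#[N+:9][CH2-:8].CC(=O)N(C)[CH:7]=[CH2:5]>>CC(=O)N(C)[C@@H:7]1[CH2:8][N:9]=[CH:3][CH2:5]1`

Read from left to right, both reactions drawn here are of one class: each is a 1,3-dipolar cycloaddition of a nitrile ylide to an alkene.

One group on C7 is all that changes between the two drawings: the cyanomethyl member has a cyanomethyl group there, and the acetyl(methyl)amino member has an amide nitrogen carrying a methyl group and an acetyl group. Both members start from the same nitrile ylide, a chain of C3, N9 and C8. C3 is a carbon with one hydrogen, triply bonded to the positively charged N9, and C8 is a methylene carbon with the negative charge. The alkene partner is allyl cyanide in the cyanomethyl member and a vinyl amide in the acetyl(methyl)amino member. In both reactions two bonds form: C3-C5 links the ylide's end carbon to the bare methylene end of the alkene, and C8-C7 links the ylide's methylene to the carbon with the group. No bond breaks as drawn, C3-N9 drops to a double bond, and C5-C7 drops to a single bond. The changed group therefore sits directly on an atom that takes a new bond, while C5 carries only hydrogens. Each product is a five-membered cyclic imine with one nitrogen in the ring. Its ring runs C7, C8, N9, C3, C5, and the group stays on C7.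

The barriers are given in electronic energy, all of them at B3LYP-D3(BJ)/def2-SVP; both members' barriers are counted from the separated molecules; gaps of 1.0 kcal/mol or less are left uncalled; the geometries come from the gas phase for both media.

The cyanomethyl member comes to a barrier of 3.2 kcal/mol in the gas phase, the acetyl(methyl)amino member to one of 7.7 kcal/mol; the cyanomethyl member's is the lower by 4.5 kcal/mol.

The cyanomethyl member's barrier stands at 4.6 kcal/mol and the acetyl(methyl)amino member's at 8.7 kcal/mol in a conductor-like polarizable continuum model of toluene; the gap is 4.1 kcal/mol, and the lower barrier is the cyanomethyl member's.

Going from the gas phase to the conductor-like model of toluene, the barrier of the cyanomethyl member moves by +1.4 kcal/mol, that of the acetyl(methyl)amino member by +1.0 kcal/mol; the gap between the two, counted as the acetyl(methyl)amino member's barrier less the cyanomethyl member's, changes from +4.5 kcal/mol to +4.1 kcal/mol, by 0.4 kcal/mol.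

Taking the counted pairs of the class together, 84 pairs of 96 reactions, a barrier's move has a median size of 1.1 kcal/mol, a gap's move one of 0.3 kcal/mol, and eight of ten gaps move by no more than 0.5 kcal/mol; taken over the 57 pairs whose gap is called in the gas phase: the same order in the conductor-like model of toluene in 55, the other order in none, too close to call in 2; this pair is one of those counted.

When a further pair of the class is taken up, what the gap is in the gas phase serves as the estimate in the conductor-like model of toluene, and eight of ten stay within 0.5 kcal/mol of that; the barriers themselves move at least twice as far: 1.1 kcal/mol in the median against 0.3 kcal/mol; these numbers leave aside how near the continuum model comes to the truth.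

With 0.4 kcal/mol, the move of this pair's gap lies within the allowance of 0.5 kcal/mol; the pair's order holds: the cyanomethyl member has the lower barrier in the gas phase and in the conductor-like model of toluene.

How often such an estimate holds was counted on some computed cases of the class; for further cases it may hold less often.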